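The groups next to the metal open this case, and the drawing sets them beside the ketone they meet: `Cc1ccc2c(c1)[C@@H](CCO)O[C@@H]([C@H](C)[C:2](C)=[O:6])[C@H]2C.[IrH+:5]<-1<-2<-3<-45(<-[NH2:1]CC[N:7]5S(C)(=O)=O)<-[cH]5[cH]4[cH]1[cH]2[cH-]35>>Cc1ccc2c(c1)[C@@H](CCO)O[C@@H]([C@H](C)[C@@H:2](C)[OH:6])[C@H]2C.[Ir+:5]<-1<-2<-3<-45([N:7](S(C)(=O)=O)CC[NH:1]5)<-[cH]5[cH-]1[cH]2[cH]4[cH]35`. At the start Ir5 holds cyclopentadienyl and a mesylated ethylenediamine. An arrow in the drawing marks a ligand atom that lends electrons to the metal, and arrows from neighbouring carbons stand for one side-on hold. The charges drawn on the metal and on its ring cancel, and the complex is neutral. The source of coordinates and energies is a neural network potential named OrbMol v2. The methanesulfonyl group sits on N7, while N1 is an amine nitrogen holding H1 and a further hydrogen. An ethane bridge joins N1 to N7, completing a chelate ring through Ir5, and H5 is the hydride on Ir5.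

The organic partner is a methyl ketone, with C2 as its carbonyl carbon and O6 as its oxygen. Beyond C2 lies a branched carbon with a methyl group of its own, and that carbon is attached to a ring that contains an oxygen atom and is fused to a benzene ring. The benzene ring carries a methyl group. A ring carbon bonded to the benzene ring carries a hydroxyethyl chain, and the ring carbon on the other side of the fusion carries a methyl group.

The step is the reduction of a carbonyl group by an iridium hydride and the amine bound beside it. In the drawing C2-H5 and O6-H1 form, and Ir5-H5 and N1-H1 break. At the start and at the end the two molecules make up one complex. In the final drawing C2 is a stereocentre bearing the former H5, O6, a methyl group and the branched carbon. The hydroxyethyl chain is untouched, Ir5 keeps its cyclopentadienyl ring, and N1 keeps its further hydrogen.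

The drawing leaves several things open. How far has H5 travelled when H1 is leaving N1, and which hydrogen leads? What becomes of the bond C2-O6? How does the chelate ring respond at the metal? What line do the moving hydrogens take? And what does the step cost?

Ir5-H5 is 1.59 Å at the outset and 1.88 Å at the top, and N1-H1 is 1.02 Å at the outset and 1.22 Å at the top. At the top C2-H5 is 1.24 Å, at the finish 1.10 Å, and O6-H1 is 0.98 Å at the finish. The hydride still bridges metal and carbon at the saddle point, nearer to carbon, while the proton is on the move. The saddle-point length of O6-H1 is left out, as the method fixes it less well. O6-C2 reads 1.33 Å at the top, against 1.22 Å at the outset and 1.42 Å at the finish. The chelate ring answers at the metal. Ir5-N1 passes from 2.15 Å through 2.08 Å at the top to 1.97 Å, and Ir5-N7 passes from 2.11 Å at the outset to 2.08 Å at the top and to 1.98 Å at the finish. The angle Ir5-H5-C2 measures 147° at the top, and at the top the angle N1-H1-O6 comes to 165°.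

OrbMol v2 aims to copy ωB97M-V/def2-TZVPD; a small network trained at that level on like steps corrected its electronic energies. Electronic energies contain no zero-point energy, while a hydrogen moves in this step. Barriers are counted from the starting minimum, in gas-phase electronic energy. The step passes through a saddle point 25.1 kcal/mol above the start. The barrier counts from a single conformer and arrangement of the partners, and a lower one may exist. Counted from the start, the final form is 9.9 kcal/mol higher, which leaves 15.2 kcal/mol for the reverse step. The earlier and later steps of the cycle were left out.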